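I start at the far end of `C[C@@H]1C[CH2:5][N:6]([C:4]([CH2:2][CH:3]2CC2)=[O:7])[CH2:1][C@H]1N(C)c1ncnc2[nH]ccc12`. There I find a pyrimidine fused to a pyrrole, and the pyrrole nitrogen carries its hydrogen. I walk out of the pyrimidine through a nitrogen with a methyl group on it. That nitrogen sits on a carbon of a piperidine ring. Next door stands the ring carbon with the other methyl group. Both of these carbons are drawn as fixed stereocentres. I go round the ring the other way and reach C1, then N6. On the far side of N6 comes C5, and the ring runs on through a methylene back to the methyl-bearing carbon. N6 holds the arm I care about. C4 is bonded to N6, carries O7 as a carbonyl, and leads to C2. C2 leads to C3, a corner of a cyclopropyl ring.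

What happens here is a turn about the carbon-nitrogen bond of a tertiary amide. The moving bond is C4-N6, with C1 and C5 on the ring side and O7 and C2 on the carbonyl side. Behind both geometries and energies stands OrbMol v2, which is a neural network potential. The drawing gives the same bonds at both ends of the motion. It leaves the shape open, and I have questions. Where do C5 and C1 stand against O7? What happens to the moving bond at the top? What does N6 do there? Does the arm beyond C4 stay put? What does the whole turn cost?

I take the ring carbons first. At the outset C5 stands on the side of O7, and at the finish C1 does. At the outset the torsion angle O7-C4-N6-C5 is about 15°, at the top 63°, at the finish about 180°. The dihedral angle O7-C4-N6-C1 reads -60° at the top, against about 165° at the outset and about -5° at the finish. At the top C5 and C1 straddle the carbonyl plane and lean toward O7.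

Now I look at the bonds around C4. At the outset C4-N6 is 1.37 Å, at the top 1.44 Å, at the finish 1.37 Å. The angle sum at N6 is 354° at the outset, about 330° at the top and 360° at the finish. C4-O7 runs from 1.22 Å through 1.20 Å at the top to 1.22 Å. C4-C2 reads 1.50 Å at the top, against 1.52 Å at the outset and 1.52 Å at the finish. The potential imitates ωB97M-V with def2-TZVPD.

Then I follow the arm out toward the cyclopropyl ring. A turn about C4-C2 comes with the motion. The torsion N6-C4-C2-C3 goes from about -70° through -177° at the top to about -175°.

Last come the energies. Gas-phase electronic energy is meant, counted from the starting minimum, unless said otherwise. The path passes through a saddle point 15.0 kcal/mol above the start in electronic energy, and I also note a barrier of 13.8 kcal/mol in free energy at 298 K, low modes after Grimme. The path was followed from one starting conformer. Going in reverse, I get a barrier of 13.2 kcal/mol in electronic energy for the way back. The second minimum sits 1.8 kcal/mol above the first in electronic energy. In free energy at 298 K, the end minus the start is 0.2 kcal/mol. Only one of the two ways over the top was followed.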